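`[BH3-:9][NH3+:4].C[C:6](C(F)(F)F)=[O:5]`

Two bonds have to be made, H4-O5 and H9-C6, and two have to be broken, H4-N4 and B9-H9. The whole change, with labels on the reacting atoms, is `[BH3-:9][NH3+:4].C[C:6](C(F)(F)F)=[O:5]>>[BH2:9][NH2:4].C[C@@H:6](C(F)(F)F)[OH:5]`. One partner is `[BH3-:9][NH3+:4]`, drawn with a formal negative charge on boron and a formal positive charge on nitrogen. It gives up two hydrogen atoms: H9 from B9 and H4 from N4. The other partner is the ketone `C[C:6](=[O:5])C(F)(F)F`, whose carbonyl carbon C6 bears a methyl group and a trifluoromethyl group. C6 takes up H9, and the carbonyl oxygen O5 takes up H4. In the drawn structures C6-O5 drops to a single bond, so the ketone becomes the alcohol `C[C@H:6]([OH:5])C(F)(F)F`, in which C6 is a stereocentre with four different neighbours. What remains of the hydrogen source is `BN`, drawn without formal charges.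

The drawing settles which atoms end up where and leaves several things open. Do the two hydrogen atoms cross in a single event, or does a species with only one of them transferred lie in between? Where on the path does the energy reach its top? How high is that top? And within the transfer of H4, how does the making of the bond to O5 relate to the breaking of the bond to N4?

Two conventions are needed to follow the path. For the progress of each bond, the bond orders are of Wiberg's kind, in the IAO basis. For the energies, the level is B3LYP-D3(BJ)/def2-SVP in the gas phase and the energies are given in electronic energy, unless something else is named; a barrier is counted from the complex of the two partners.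

The walk starts on the reactant side, where the thing to look at is the pair of contacts between the partners, H4 toward O5 and H9 toward C6, set against the two bonds that still hold these hydrogen atoms. In the calculation, at 26% of the stretch of the path in which the bonds change the electronic energy at B3LYP-D3(BJ)/def2-SVP in the gas phase is 5.0 kcal/mol above the complex of the two partners, with H4-O5 at 1.62 Å (bond order 0.13), H9-C6 at 1.71 Å (0.17), H4-N4 at 1.05 Å (0.77), B9-H9 at 1.26 Å (0.76).

The next thing to ask is where the top of the path lies. According to the computed path, the transition state comes at 43% of the stretch of the path in which the bonds change. As to the number of events, the path has a single stage. The height of the top comes out as a barrier in electronic energy above the complex of the two partners at B3LYP-D3(BJ)/def2-SVP in the gas phase that comes to 6.5 kcal/mol. A single-point energy on the same geometries yields a barrier in electronic energy above the complex of the two partners at ωB97M-V/def2-TZVP//B3LYP-D3(BJ)/def2-SVP in the gas phase that comes to 10.1 kcal/mol.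

The transfer of H4 can now be taken by itself, with the same hydrogen atom in both of its bonds. The bond orders show that along the path H4-O5 and H4-N4 change together.

What is left is the product end. There the same four distances are read again, now with attention to which atoms hold H9 and H4 and to where the energy stands against the starting complex. Close to the end, at 95% of the stretch of the path in which the bonds change the electronic energy at B3LYP-D3(BJ)/def2-SVP in the gas phase is 15.4 kcal/mol below the complex of the two partners, with H4-O5 at 0.98 Å (bond order 0.79), H9-C6 at 1.11 Å (0.84), H4-N4 at 1.90 Å (0.08), B9-H9 at 1.82 Å (0.08).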